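`COC(=O)[C:7]([C:4](C)=[CH2:8])=[CH2:1].FC(F)C[CH:9]=[O:6]`

The ester group sits on C7 and a methyl group on C4, the two inner atoms of the diene, while C1 and C8 are bare methylene ends. The aldehyde carbon C9 carries a difluoroethyl chain and a double bond to O6. The reaction as drawn is `COC(=O)[C:7]([C:4](C)=[CH2:8])=[CH2:1].FC(F)C[CH:9]=[O:6]>>COC(=O)[C:7]1=[C:4](C)[CH2:8][C@@H:9](CC(F)F)[O:6][CH2:1]1`. The step drawn here, read from left to right, is a hetero-Diels-Alder reaction of a diene with a heterodienophile. C8-C9 and C1-O6 form. C4-C7 gains double-bond character, C8-C4 and C7-C1 drop to single bonds, and C9-O6 drops to a single bond. The drawn product is a six-membered ring that holds O6. On this exo path, the reacting atoms of the transition state form a ring of six atoms.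

From the structures alone, the forecaster reasoned that the diene was not strongly donating. It thought that the ester on C7 drew density away from the diene. The aldehyde was expected to be only weakly activated by the difluoromethyl group acting through the methylene. Losing the strong carbon-oxygen pi bond should make the uncatalysed addition costly. The forecaster expected the step to release energy, though less than an all-carbon counterpart would. It reasoned that a carbon-oxygen single bond would be a poor replacement for the carbonyl pi bond. The conjugated ester on the remaining alkene was thought to help.

To put numbers on the step, here the level is ωB97M-V/def2-TZVP//B3LYP-D3(BJ)/def2-SVP in the gas phase, energies are told in electronic energy and a barrier is measured from the separated molecules, save where something else is named. The step has a barrier of 19.7 kcal/mol at ωB97M-V/def2-TZVP//B3LYP-D3(BJ)/def2-SVP in the gas phase, in electronic energy, above the separated molecules. The blind forecast of 27.0 kcal/mol for the barrier in electronic energy above the separated molecules at ωB97M-V/def2-TZVP//B3LYP-D3(BJ)/def2-SVP in the gas phase was 7.3 kcal/mol too high.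

The separated molecules are one starting point, and the complex of the two partners is another. The same saddle point also carries a barrier of 25.2 kcal/mol at ωB97M-V/def2-TZVP//B3LYP-D3(BJ)/def2-SVP in the gas phase, in electronic energy, above the complex of the two partners. The gap between the two zeros can be read at the level of the geometries as well. Counted from the complex of the two partners the barrier in electronic energy at B3LYP-D3(BJ)/def2-SVP in the gas phase is 7.1 kcal/mol higher than counted from the separated molecules. The depth of the complex is no sharp number here: in a double-zeta basis close partners borrow each other's basis functions, and that lowers both the complex and the transition state by a few kcal/mol against the separated molecules.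

The next thing to vary is the level of theory, with the structures left as they are. One set of structures, the saddle point and the minima on both sides as optimised at B3LYP-D3(BJ)/def2-SVP, gives a barrier in electronic energy above the separated molecules in the gas phase of 12.3 kcal/mol at B3LYP-D3(BJ)/def2-SVP, 11.7 kcal/mol at B3LYP-D3(BJ)/6-31G(d), 17.7 kcal/mol at B3LYP-D3(BJ)/def2-TZVP, 15.2 kcal/mol at M06-2X/6-31G(d) and 19.7 kcal/mol at ωB97M-V/def2-TZVP. Set against the geometry's own level, in electronic energy in the gas phase, the change from B3LYP-D3(BJ)/def2-SVP to B3LYP-D3(BJ)/6-31G(d)//B3LYP-D3(BJ)/def2-SVP moves the barrier, counted from the separated molecules, by 0.6 kcal/mol: the two values count as about the same. A second comparison gives a clear shift: in electronic energy in the gas phase, the change from B3LYP-D3(BJ)/def2-SVP to B3LYP-D3(BJ)/def2-TZVP//B3LYP-D3(BJ)/def2-SVP raises the barrier, counted from the separated molecules, by 5.4 kcal/mol. A third comparison closes the series: in electronic energy in the gas phase, the change from B3LYP-D3(BJ)/def2-SVP to M06-2X/6-31G(d)//B3LYP-D3(BJ)/def2-SVP raises the barrier, counted from the separated molecules, by 2.9 kcal/mol.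

What remains is where the step leads. The path closes with a -23.5 kcal/mol reaction energy at ωB97M-V/def2-TZVP//B3LYP-D3(BJ)/def2-SVP in the gas phase, in electronic energy, between the minima at the two ends of the path. The same path shows a -23.8 kcal/mol reaction energy at B3LYP-D3(BJ)/def2-SVP in the gas phase, in electronic energy, between the minima at the two ends of the path. The two sides come to a -35.0 kcal/mol reaction energy at ωB97M-V/def2-TZVP//B3LYP-D3(BJ)/def2-SVP in the gas phase, in electronic energy, between the separate, relaxed molecules of the two sides. The blind forecast of -18.0 kcal/mol for the reaction energy in electronic energy between the separate, relaxed molecules of the two sides at ωB97M-V/def2-TZVP//B3LYP-D3(BJ)/def2-SVP in the gas phase was 17.0 kcal/mol too high.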